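`N[c:6]1[n:7][nH][c:9](O)[cH:8]1`

Which bonds have to be made and broken among C6, N7, C8 and C9 in `N[c:6]1[n:7][nH][c:9](O)[cH:8]1>>N[C:6]1=[CH:8][C:9]2(O)N[N:7]12`?

This step is classed by the bonds that change in it: a carbon-nitrogen bond forms, an aromatic carbon-carbon bond becomes a double bond, an aromatic carbon-carbon bond becomes a single bond, two aromatic carbon-nitrogen bonds become single bonds and an aromatic nitrogen-nitrogen bond becomes a single bond; the other members are steps that start from one molecule, taken from two public data sets and computed anew, that share this pattern. Of a structure only the changing bonds, and which of them have an atom in common, decide on membership; 10 non-hydrogen atoms is the largest member's size.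

What is the starting molecule? It is a pyrazole, a five-membered ring of C6, N7, a further nitrogen that bears hydrogen, C9 and C8. The amino group sits on C6 and the hydroxy group on C9. C8 carries one hydrogen, and N7 carries none. N7 and C9 have no bond between them in this ring: the hydrogen-bearing nitrogen stands between them on one side, C6 and C8 on the other.

Which atoms become bonded? N7 and C9 do: C9-N7 forms across the ring. The ring bond C9-C8 drops to a single bond, and so does C6-N7. C6-C8 rises to a double bond.

What is new in the product? It is bicyclic, and the new bond C9-N7 is shared by two rings: a three-membered ring closed by the hydrogen-bearing nitrogen and a four-membered ring closed by C6 and C8. C9 now bears the hydroxy group and three ring neighbours, and N7 bears three ring neighbours. C6, with its amino group, and C8, with its hydrogen, are the two ends of the double bond.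

Measured from the minimum at the reactant end of the path, the two barriers share one level, B3LYP-D3(BJ)/def2-SVP, which also gave geometries and harmonic frequencies; the gas counts as ideal, 1 atm, 298.15 K; in this class one molecule passes through the saddle point. Three terms lead from the electronic barrier to the free energy of activation: zero-point energy, thermal enthalpy, and minus the temperature times the entropy, each as a change. The electronic barrier of this step, 84.7 kcal/mol, becomes 82.6 kcal/mol in free energy: the correction amounts to -2.1 kcal/mol. The class is counted over 54 steps: their median correction is -2.9 kcal/mol, and four in five of them fall between -3.5 kcal/mol and -1.8 kcal/mol; the step told here lies inside that range. With 2.9 kcal/mol taken off, the electronic barrier met the barrier in free energy within 1.1 kcal/mol in at least four of five counted steps; the same serves for a further step of the class. Checked on this step itself: 81.8 kcal/mol from the rule, 82.6 kcal/mol from the calculation, a distance of 0.8 kcal/mol, inside the margin.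

How often such an estimate holds was counted on some computed cases of the class; for further cases it may hold less often.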